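How does the rearrangement `c1cc(-c2cc[c:2]([N+:1]#[C-:5])cc2)ccn1>>c1cc(-c2cc[c:2]([C:5]#[N:1])cc2)ccn1` go, and how high is its barrier?

Start with the bonds that have to be made and broken: C2-C5 forms and C2-N1 breaks. Those two changes are the whole reaction, and they happen in the same step.

Now read the atoms off the drawing. C2 is a carbon of the benzene ring. In the reactant it carries N1, the nitrogen of the isocyanide group, and N1 is joined by a triple bond to C5, the terminal carbon. In the product C2 carries C5, and N1 has become the terminal atom of a cyano group. So the two-atom group stays in one piece and ends up attached to the ring by its other end.

Count the neighbours, and the exchange becomes plain. C5 has one bonded neighbour in the reactant, N1, and two in the product, N1 and C2. N1 goes the opposite way: it has two neighbours in the reactant, C2 and C5, and one in the product, C5. C2 keeps its two ring neighbours and swaps a nitrogen for a carbon as its third. The formal charges go with this: the reactant has a plus on N1 and a minus on C5, and the product has neither.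

Now look at what stays as it is. The benzene ring has six carbons. The carbon opposite C2 carries a pyridine ring, bonded through the pyridine carbon opposite the ring nitrogen. That link between the rings appears on both sides of the arrow, and so does every bond inside the rings. Reactant and product are isomers, so no partner comes in and nothing leaves.

That settles what changes in the structures. What remains is how high the barrier of this one step stands.

Energies are electronic, at B3LYP-D3(BJ)/def2-SVP; the barrier is counted from the minimum at the reactant end of the path; each number in a solvent rests on single points at the gas-phase geometries and is set against the gas phase; 0.5 kcal/mol or less counts as about the same. The calculation finds a barrier of 42.1 kcal/mol in the gas phase. With the conductor-like model, acetonitrile raises the barrier by 0.3 kcal/mol; toluene raises it by 0.2 kcal/mol: both count as about the same as in the gas phase. With SMD, acetonitrile lowers the barrier by 0.5 kcal/mol; toluene lowers it by 0.3 kcal/mol: both count as about the same as in the gas phase. The two continuum models part most for acetonitrile: SMD gives a barrier 0.8 kcal/mol lower than the conductor-like model. By charge is meant the IAO charge. As drawn, the labelled atoms are N1, the nitrogen of the isocyanide group, C2, the ring carbon that carries it, and C5, the terminal carbon, and at them C2-C5 forms and C2-N1 breaks. Signs aside, the labelled atoms bear about as much charge at the transition state as at the reactant end of the path: within 0.10 e. Take the 8,461 steps computed alike whose labelled atoms bear about as much charge, signs aside, at the transition state, within 0.10 e: in every 100 of them acetonitrile in the conductor-like model lowers the barrier in 54, leaves it about the same in 33 and raises it in 13; this step is among the 33 with about the same barrier; in SMD acetonitrile leaves this step's barrier about the same.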